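In the reaction as drawn, `C[C:1]1(C)[O:4][CH:6]=[C:2]1C#N>>C[C:1](C)=[C:2](C#N)[CH:6]=[O:4]`, two methyl groups sit on C1, a cyano group sits on C2, and one hydrogen sits on C6, while O4 bears no substituent. As drawn, from left to right, this step is a four-electron ring opening of a 2H-oxete.

The reactant is a four-membered ring of C1, O4, C6 and C2. Its one ring double bond is C6-C2, and its three ring single bonds are O4-C1, O4-C6 and C2-C1. C1 is the saturated ring carbon: it carries no hydrogen, and its four bonds go to the two methyl groups, to O4 and to C2. O4 is the one ring atom that is not carbon, and it links C1 to C6. C2 also carries no hydrogen, and both of its ring neighbours, C1 and C6, are reacting atoms. C6 is the one reacting atom that bears a hydrogen. The cyano group on C2 and the methyl groups on C1 stand outside the ring and are drawn unchanged on both sides of the arrow.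

All four bonds of the ring change. O4-C1 breaks, and the ring opens there. O4-C6 rises to a double bond. C2-C1 rises to a double bond. C6-C2 drops to a single bond. No new pair of atoms becomes bonded. The drawing names these bonds and leaves two matters unstated: their sequence, and the extent of each change at the saddle point.

The product is an open chain with two new double bonds: C6 and O4 now form an aldehyde group, and C1 and C2 now form a tetrasubstituted carbon-carbon double bond, with the cyano and aldehyde groups both on C2.

B3LYP-D3(BJ)/def2-SVP for energies, geometries and harmonic frequencies alike, an ideal gas at 298.15 K and 1 atm; in this class one molecule passes through the saddle point, and barriers count from the reactant at its lowest located minimum. A Gibbs free energy of activation adds to the electronic barrier the changes in zero-point energy, thermal enthalpy and, times minus the temperature, entropy. 22.4 kcal/mol in electronic energy, 20.2 kcal/mol in free energy: a correction of -2.2 kcal/mol. The entropy term alone comes to -0.4 kcal/mol: a single molecule keeps its translation and nearly all its rotation on the way to the saddle point. 212 reactions counted for the class: a median correction of -1.9 kcal/mol, four in five between -2.6 kcal/mol and -1.0 kcal/mol; here it lies inside that range. Taking 1.9 kcal/mol off the electronic barrier of each of these reactions gave the one in free energy to within 0.9 kcal/mol in at least four cases in five: the margin to keep. Here: 22.4 kcal/mol less 1.9 kcal/mol leaves 20.5 kcal/mol, against 20.2 kcal/mol computed: 0.3 kcal/mol apart, inside the margin.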